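`c12c([c:7]c(OC[CH:1]=[CH2:3])cc2)[C@H](c2cccnc2CO1)NCCN(CC)CC`

You have two bonds to watch, C1-C7 and C3-C1, in this reaction: `c12c([c:7]c(OC[CH:1]=[CH2:3])cc2)[C@H](c2cccnc2CO1)NCCN(CC)CC>>[C@H:1]1([CH2:3])[c:7]2c(ccc3OCc4c(cccn4)[C@@H](c32)NCCN(CC)CC)OC1`. C1-C7 is the one bond that forms, and nothing breaks. C3-C1 becomes single. The drawing shows a closure of a five-membered ring by an aryl radical at an allyl group.

Now look at what surrounds the reacting atoms. C7 is the aryl carbon that carries the radical in the reactant. One neighbouring ring carbon bears the allyl ether oxygen, and the other bears the carbon with the amino side chain. C1 is the inner alkene carbon, joined to the methylene next to that oxygen. C3 is the terminal methylene, and in the product it stands outside the new ring as the radical carbon.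

So what do you ask? How close are C7 and C1 at the saddle point? And how much has the alkene bond stretched there? Begin with the reactant, which has C3-C1 at 1.32 Å at the path's reactant end. The saddle point shows a C1-C7 separation of 2.36 Å in the transition state, alongside C3-C1 measuring 1.34 Å at the transition state. And the product? There you find C1-C7 at 1.53 Å in the path's last minimum, together with C3-C1 of length 1.48 Å at the path's product end.

Now to the energies: gas-phase free energy (Grimme's treatment of low modes, 1 atm and 298 K) is meant, measured from the minimum at the start of the path. OrbMol v2 (a neural network potential) provided both geometries and energies. How high is the climb to that saddle point? The calculation shows a 2.0 kcal/mol barrier. And where does the step finish? It comes out with a -32.7 kcal/mol reaction energy, between the two end minima. The barrier belongs to a single starting conformer. The potential mimics ωB97M-V in def2-TZVPD.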